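What does it cost to take the tert-butyl group off the carbamate on this ring nitrogen?

The step as drawn is `N1N[C@]2([C@@H](C)[C@H](c3ccccc3)O[C@H](C2)c2ccccc2)N([C:4](=[O:7])[O:8][C:9]([CH3:5])(C)C)C1=S>>[OH:7][C:4](N1[C@]2(C[C@@H](O[C@@H](c3ccccc3)[C@@H]2C)c2ccccc2)NNC1=S)=[O:8].C[C:9](C)=[CH2:5]`.

This is a loss of isobutene from a tert-butyl carbamate.

Which bonds have to change? Three drawn bonds are involved: O8-C9 breaks, C5-H5 breaks and O7-H5 forms. The two bonds that break lie on different sides of C9, and the new bond joins the hydrogen of a methyl group to the carbonyl oxygen. Three further bonds change in the drawing. C4-O7 drops to a single bond, C4-O8 becomes double and C9-C5 becomes double. The products are the acid with a hydroxyl group on C4, and isobutene.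

What stands around the reacting atoms? C4 carries O7 and O8 and is bonded to a ring nitrogen. That nitrogen belongs to a five-membered ring with two further nitrogens and a carbon bearing a double bond to sulfur. This ring shares one carbon with a six-membered ring that holds an oxygen, two phenyl groups and a methyl group. C9 carries C5 and two further methyl groups, and H5 is one of the hydrogens on C5.

How far apart are the atoms at the saddle point, and does H5 stand nearer to C5 or to O7? The two bonds that break have O8-C9 measuring 1.47 Å at the start of the path and C5-H5 measuring 1.09 Å at the path's reactant end. Against these stand lengths of 1.42 Å for O7-H5 and 2.29 Å for O8-C9 and 1.25 Å for C5-H5 in the transition state. The hydroxyl group of the acid has O7-H5 of length 0.98 Å at the product end of the path.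

How much bonding do those distances carry? Here GFN2-xTB supplied the bond orders, of Wiberg's kind. The three drawn bonds show O8-C9 with a bond order of 0.13 in the transition structure, C5-H5 with a bond order of 0.54 and O7-H5 with a bond order of 0.27.

And what of the bonds around C4 and between C9 and C5, whose order changes while the atoms stay bonded? The carbonyl carbon has C4-O7 with a bond order of 1.34 and C4-O8 with a bond order of 1.54. The carbon pair of the coming isobutene has C9-C5 with a bond order of 1.38.

That leaves the price asked for at the outset, and where the step comes to rest.

The source of the energies and coordinates is OrbMol v2 (a neural network potential). The potential approximates ωB97M-V in def2-TZVPD. Each electronic energy includes a correction from a small network taught on like steps at the potential's target DFT level.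

Throughout, counting starts at the minimum on the reactant side, with gas-phase free energy (Grimme's treatment of low modes, 1 atm and 298 K).

Removing the tert-butyl group in this step meets a 35.0 kcal/mol barrier. A single initial conformer lies behind the barrier.

The acid and isobutene stand at an energy of reaction of 11.7 kcal/mol, from the first minimum to the last, where the products lie together as one complex. The correction enters the electronic energy only, and the thermal terms are the potential's own.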